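The question is how high the barrier of `CCS[C@H]1C[C@@H:3]2[N:2]=[N:5][C@@:7]1(C)[N:9]=[N:1]2>>CCS[C@H]1C[CH:3]=[N:2][N:5]=[C:7]1C.[N:1]#[N:9]` stands and which number deserves that name. C3 bears one hydrogen and is bonded to N1 and N2. C7 bears a methyl group and is bonded to N5 and N9. The ring carbon next to C7 bears the ethylthio group, and a methylene group links that carbon to C3. Two bridges of two nitrogen atoms each thus span C3 and C7, and each is drawn with a nitrogen-nitrogen double bond. A bridge of two carbon atoms completes the cage. Read across the arrow, C7-N9 and N1-C3 break, and N9 and N1 leave as dinitrogen. C3-N2 and C7-N5 each rise to a double bond, N1-N9 rises to a triple bond, and N2-N5 drops to a single bond.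

The step drawn here, read from left to right, is a retro-Diels-Alder loss of dinitrogen from the bicyclic adduct of an azine and an alkene.

The forecaster reasoned that the step should run strongly downhill because forming dinitrogen would release a great deal of energy. It reasoned that the ring left behind would be a conjugated azine. The forecaster expected the barrier to be eased by cyclic conjugation through the breaking ring. It thought that the second nitrogen bridge would already supply part of the developing pi system.

For everything that comes next, energies are given in electronic energy at ωB97M-V/def2-TZVP//B3LYP-D3(BJ)/def2-SVP in the gas phase, unless something else is named, and a barrier is counted from the reactant at its lowest located minimum. The calculation places the saddle point at a barrier of 13.6 kcal/mol in electronic energy above the reactant at its lowest located minimum at ωB97M-V/def2-TZVP//B3LYP-D3(BJ)/def2-SVP in the gas phase. As to the height of this climb, the blind forecast of 28.0 kcal/mol for the barrier in electronic energy above the reactant at its lowest located minimum at ωB97M-V/def2-TZVP//B3LYP-D3(BJ)/def2-SVP in the gas phase came out 14.4 kcal/mol too high.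

The same saddle point carries other numbers once the kind of energy changes. Zero-point energy is the first correction to the bare electronic energy, and with it the step shows a barrier of 11.6 kcal/mol in electronic energy with zero-point energy above the reactant at its lowest located minimum at ωB97M-V/def2-TZVP//B3LYP-D3(BJ)/def2-SVP in the gas phase. The enthalpy of activation is the difference in enthalpy between the transition state and the reactant, which adds thermal energy to the zero-point energy. On that footing the step has a barrier of 11.9 kcal/mol in enthalpy above the reactant at its lowest located minimum at ωB97M-V/def2-TZVP//B3LYP-D3(BJ)/def2-SVP in the gas phase. The next kind is free energy, with a barrier of 10.8 kcal/mol in free energy (harmonic, 1 atm) above the reactant at its lowest located minimum at ωB97M-V/def2-TZVP//B3LYP-D3(BJ)/def2-SVP in the gas phase. A different treatment of the low modes brings a barrier of 11.2 kcal/mol in free energy (low modes after Grimme, 1 atm) above the reactant at its lowest located minimum at ωB97M-V/def2-TZVP//B3LYP-D3(BJ)/def2-SVP in the gas phase. The standard state comes last, and the harmonic treatment there has a barrier of 10.8 kcal/mol in free energy (harmonic, 1 M) above the reactant at its lowest located minimum at ωB97M-V/def2-TZVP//B3LYP-D3(BJ)/def2-SVP in the gas phase. The treatment of the low modes on that standard state has a barrier of 11.2 kcal/mol in free energy (low modes after Grimme, 1 M) above the reactant at its lowest located minimum at ωB97M-V/def2-TZVP//B3LYP-D3(BJ)/def2-SVP in the gas phase.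

The step leads to `CCS[C@H]1CC=NN=C1C` and `N#N`. The path ends with a reaction energy in electronic energy between the minima at the two ends of the path at ωB97M-V/def2-TZVP//B3LYP-D3(BJ)/def2-SVP in the gas phase that comes to -37.7 kcal/mol. The geometry method gives a reaction energy in electronic energy between the minima at the two ends of the path at B3LYP-D3(BJ)/def2-SVP in the gas phase that comes to -35.5 kcal/mol. The two sides also show a reaction energy in electronic energy between the separate, relaxed molecules of the two sides at ωB97M-V/def2-TZVP//B3LYP-D3(BJ)/def2-SVP in the gas phase that comes to -37.0 kcal/mol. The blind forecast of -45.0 kcal/mol for the reaction energy in electronic energy between the separate, relaxed molecules of the two sides at ωB97M-V/def2-TZVP//B3LYP-D3(BJ)/def2-SVP in the gas phase came out 8.0 kcal/mol too low.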